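Before any energy, what do the drawings actually show? Take the pentafluorophenyl member as the example: `Br[C:4]#[N+:2][O-:3].C[C:7](C)=[CH:8]c1c(F)c(F)c(F)c(F)c1F>>C[C:7]1(C)[C:4](Br)=[N:2][O:3][C@H:8]1c1c(F)c(F)c(F)c(F)c1F`. Bromine sits on C4, and N2 links C4 to O3. In the alkene `C[C:7](C)=[CH:8]c1c(F)c(F)c(F)c(F)c1F`, C7 bears two methyl groups, while C8 bears one hydrogen and the group that varies. C4-C7 forms and O3-C8 forms in the same step, and the reacting atoms make a ring of five atoms at the transition state. The variation therefore sits directly on a reacting atom.

How do the ten members group? Seven carry a halogenated phenyl ring on C8. The halogen stands ortho in the 2-chlorophenyl and 2-fluorophenyl members, meta in the 3-chlorophenyl and 3-fluorophenyl members, and para in the 4-bromophenyl and 4-chlorophenyl members. The pentafluorophenyl member has fluorine at all five free ring positions. The 3-pyridyl and 4-pyridyl members have a ring nitrogen, meta and para respectively to the bond to C8. The dimethylcarbamoyl member has no ring there: `C[C:7](C)=[CH:8]C(=O)N(C)C` joins C8 to a carbonyl carbon bearing a dimethylamino group.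

What should these groups do to the barrier? The forecaster reasoned that the barrier would depend on how readily the alkene gives up electron density from its occupied pi orbital. It reasoned that the 4-bromophenyl member would sit lowest and the 4-chlorophenyl member next, because a para halogen should be the mildest disturbance. The 2-fluorophenyl member was expected to come next, since fluorine should twist the ring only slightly. The 3-chlorophenyl member should then lie below the 3-fluorophenyl member, because fluorine was thought to withdraw the stronger. The forecaster judged that a larger twist would put the 2-chlorophenyl member above both meta halides. It expected the 3-pyridyl member next and the 4-pyridyl member above it, since that nitrogen should drain density through direct conjugation with C8. The dimethylcarbamoyl member was expected to follow as a poor partner for an electrophilic dipole. The forecaster judged that the pentafluorophenyl member would have the highest barrier, with strong withdrawal and two ortho fluorines forcing its ring out of plane.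

That claim needs numbers. Here the level is ωB97M-V/def2-TZVP//B3LYP-D3(BJ)/def2-SVP in the gas phase, energies are told in electronic energy and a barrier is measured from the separated molecules, save where something else is named. Concerning the ordering of the ten, the blind forecast that the barriers would rise in the order the 4-bromophenyl member, the 4-chlorophenyl member, the 2-fluorophenyl member, the 3-chlorophenyl member, the 3-fluorophenyl member, the 2-chlorophenyl member, the 3-pyridyl member, the 4-pyridyl member, the dimethylcarbamoyl member and the pentafluorophenyl member does not hold: in rising order of the barrier in electronic energy above the separated molecules at ωB97M-V/def2-TZVP//B3LYP-D3(BJ)/def2-SVP in the gas phase: the dimethylcarbamoyl member, 11.5 kcal/mol; the pentafluorophenyl member, 12.6 kcal/mol, and the 3-chlorophenyl member, 12.7 kcal/mol, and the 4-bromophenyl member, 12.7 kcal/mol, and the 4-chlorophenyl member, 12.7 kcal/mol, and the 2-chlorophenyl member, 12.8 kcal/mol, and the 3-fluorophenyl member, 12.8 kcal/mol, and the 3-pyridyl member, 12.8 kcal/mol, and the 4-pyridyl member, 12.8 kcal/mol, and the 2-fluorophenyl member, 12.9 kcal/mol, about the same.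

How wide is the whole spread? The calculation arrives at a range of 1.4 kcal/mol between the lowest and the highest value of the barrier in electronic energy above the separated molecules at ωB97M-V/def2-TZVP//B3LYP-D3(BJ)/def2-SVP in the gas phase in the series. Beside it stands a range of 1.4 kcal/mol between the lowest and the highest value of the barrier in electronic energy above the separated molecules at B3LYP-D3(BJ)/def2-SVP in the gas phase in the series.

One quantity at a time, then: does the reaction energy change along with the barrier? In rising order of the reaction energy in electronic energy between the separate, relaxed molecules of the two sides at ωB97M-V/def2-TZVP//B3LYP-D3(BJ)/def2-SVP in the gas phase: the 2-chlorophenyl member, -58.4 kcal/mol, and the 2-fluorophenyl member, -58.2 kcal/mol, and the 3-fluorophenyl member, -58.1 kcal/mol, and the 4-chlorophenyl member, -58.1 kcal/mol, and the 3-chlorophenyl member, -58.0 kcal/mol, and the 4-bromophenyl member, -58.0 kcal/mol, and the 3-pyridyl member, -57.9 kcal/mol, and the 4-pyridyl member, -57.5 kcal/mol, about the same; the dimethylcarbamoyl member, -55.6 kcal/mol; the pentafluorophenyl member, -54.0 kcal/mol.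

How far have the forming bonds come at the saddle point? The yardstick has to be fixed for that: bond orders are Wiberg bond orders in the IAO basis, at B3LYP-D3(BJ)/def2-SVP. The transition state is early in all ten members. On average the two forming bonds stand at 25% of their change in bond order at the transition state of the dimethylcarbamoyl member, and on average the two forming bonds stand at 22% of their change in bond order at the transition state of the 4-chlorophenyl member.

What distances go with those percentages? The optimised structures have lengths of 2.23 Å for C4-C7 and 2.40 Å for O3-C8 at the transition state of the dimethylcarbamoyl member, lengths of 2.26 Å for C4-C7 and 2.40 Å for O3-C8 at the transition state of the pentafluorophenyl member and lengths of 2.28 Å for C4-C7 and 2.45 Å for O3-C8 at the transition state of the 4-bromophenyl member.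

A last check remains: how evenly do the two bonds change? The calculation assigns a synchronicity of 0.85 at the transition state of the pentafluorophenyl member, a synchronicity of 0.84 at the transition state of the 2-chlorophenyl member and a synchronicity of 0.83 at the transition state of the dimethylcarbamoyl member.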